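In `C[C:4]#[N+:5][CH2-:3].O=[N+]([O-])/[CH:7]=[CH:1]/C1CC1>>C[C:4]1=[N:5][CH2:3][C@@H:1](C2CC2)[C@@H:7]1[N+](=O)[O-]`, a methyl group sits on C4 and a methylene carbon, C3, sits on N5 in one reactant, while a nitro group sits on C7 and a cyclopropyl group on C1 in the other. As drawn, from left to right, this step is a 1,3-dipolar cycloaddition of a nitrile ylide to an alkene. The ylide is an open chain in which C4 has a triple bond to N5; N5 bears a formal positive charge and C3 a formal negative charge. The alkene joins C7 and C1 by a double bond, and its nitro and cyclopropyl groups are drawn trans across that bond. The right side holds a single molecule built on a five-membered ring of C4, N5, C3, C1 and C7. C4-C7 is a new bond, joining the methyl-bearing carbon of the ylide to the nitro-bearing carbon of the alkene. C3-C1 is also a new bond, joining the methylene carbon to the cyclopropyl-bearing carbon. C7-C1 drops to a single bond. The carbon-nitrogen triple bond appears as a double bond in the ring, and the formal charges on N5 and C3 are gone. None of the drawn bonds breaks outright. C1 and C7 are stereocentres in the product, each drawn with a defined configuration. Each reaction energy is taken between the separate, relaxed molecules of the two sides; the geometries come from B3LYP-D3(BJ)/def2-SVP and stay the same at both levels; electronic energies in the gas phase are used throughout. From B3LYP-D3(BJ)/def2-SVP to B3LYP-D3(BJ)/def2-TZVP this step's reaction energy goes from -69.8 kcal/mol to -63.7 kcal/mol; that is a shift of +6.1 kcal/mol. Over 262 counted steps of this class, the median shift is +4.9 kcal/mol and eight of ten fall between +4.1 kcal/mol and +5.8 kcal/mol; this step, one of those counted, lies over that span. On a further step of the class, the reaction energy at B3LYP-D3(BJ)/def2-TZVP is estimated as the one at B3LYP-D3(BJ)/def2-SVP plus 4.9 kcal/mol, allowing 0.9 kcal/mol (how far the span above reaches from its median); such a margin covers the move from one level to the other and says nothing of the error left at the second. For this step the rule yields -69.8 kcal/mol plus 4.9 kcal/mol, that is -64.9 kcal/mol, where B3LYP-D3(BJ)/def2-TZVP gives -63.7 kcal/mol, 1.2 kcal/mol away, outside the margin. B3LYP-D3(BJ)/def2-TZVP puts this step's reaction energy too high: on the same geometries ωB97M-V/def2-TZVP gives -76.8 kcal/mol.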